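`C=[C:7]1[N:2]([C:4](N)=O)[CH2:3]1`

A carbonyl carbon, C4, sits on the ring nitrogen N2, and an exocyclic methylene sits on the ring carbon C7, in the reaction as drawn: `C=[C:7]1[N:2]([C:4](N)=O)[CH2:3]1>>C=[C:7]=[N:2][CH2:3][C:4](N)=O`. In this step a carbon-carbon bond forms, a carbon-carbon bond breaks, a carbon-nitrogen bond breaks and a carbon-nitrogen single bond becomes a double bond; the steps of its class, steps that start from one molecule, taken from two public data sets and computed anew, all share this pattern of bonds between the same elements. In the steps of one class the same bonds change and the same ones share an atom; the members have at most 10 non-hydrogen atoms.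

What is the starting molecule? `C=[C:7]1[CH2:3][N:2]1[C:4](N)=O` is a three-membered ring of N2, C3 and C7. C3 is a methylene carbon, and C7 carries a double bond to its exocyclic methylene end. The group on N2 is a urea-type group: C4 bears an oxygen by a double bond and also an amino group.

Which bonds change between which atoms? C3-C7 breaks, and the three-membered ring opens. N2-C4 breaks, and the carbonyl carbon leaves the nitrogen. C3-C4 forms, and that same carbon now stands on the methylene carbon C3. At the saddle point the reacting atoms form a ring of four atoms.

What is new in the product `C=[C:7]=[N:2][CH2:3][C:4](N)=O`? N2-C7 rises to a double bond, and C7 now stands between two double bonds, one to N2 and one to its methylene end. C3 now bears a primary amide group.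

Electronic energies in the gas phase, barriers from the minimum at the reactant end of the path; both levels on geometries from B3LYP-D3(BJ)/def2-SVP.

From B3LYP-D3(BJ)/def2-SVP to ωB97M-V/def2-TZVP this step's barrier goes from 69.5 kcal/mol to 67.4 kcal/mol: by -2.1 kcal/mol. Its class, 162 steps computed alike, has a median of +2.0 kcal/mol for that change, with eight of ten from -2.4 kcal/mol to +4.5 kcal/mol: this step lies inside that span. A median move of +2.0 kcal/mol is less than the scatter around it: the allowance counts for more than the median; what carries over to a next step computed alike is the barrier at B3LYP-D3(BJ)/def2-SVP plus the class's median, with an allowance of 4.4 kcal/mol, as an estimate of the barrier at ωB97M-V/def2-TZVP: in the class itself that held for eight of ten or more of the steps. With nothing added this step's barriers at B3LYP-D3(BJ)/def2-SVP and at ωB97M-V/def2-TZVP lie 2.1 kcal/mol apart; once the median is added the distance is 4.1 kcal/mol (the sum: 71.5 kcal/mol): within the allowance; here the barrier at B3LYP-D3(BJ)/def2-SVP taken as it is lies nearer than the sum. This step is itself among the 162 steps counted.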